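What does the barrier of this step come to in two kinds of calculation, and what can I carry over to a next step of its kind?

Let us start with what sits at the reacting atoms in the drawing: `C[C:4]([CH3:1])=[C:6](C)[N-:10][N+:7]#[C:8]c1ccncc1>>C[C:4](=[CH2:1])/[C:6](C)=[N:10]\[N:7]=[CH:8]\c1ccncc1`. C1 is a methyl carbon that carries H1 and is bonded to C4. C4 also bears a second methyl group and is double-bonded to C6, which bears a third methyl group and N10. At the other end of the chain, N10 has the formal negative charge and is bonded to N7, which has the formal positive charge. N7 is triple-bonded to C8, and C8 bears a pyridine ring.

As drawn, from left to right, this step is a [1,6] shift of hydrogen from a methyl group, cis to the dipole on the far carbon of the vinyl group, to the nitrile carbon of an N-vinyl nitrile imine, giving an azine.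

This shift is one of two rival steps of this nitrile imine, and this calculation does not show it to beat the other, ring closure to a 4H-pyrazole.

In this step the H1-C1 bond breaks and the H1-C8 bond forms. C1-C4 rises to a double bond, C4-C6 drops to a single bond, and C6-N10 rises to a double bond. N7-C8 is drawn triple in the reactant and double in the product. The product, `[CH2:1]=[C:4](C)/[C:6](C)=[N:10]\[N:7]=[CH:8]\c1ccncc1`, is neutral, with a methylene end at C1 and a hydrogen on C8.

Gas phase, electronic energies, barriers from the reactant at its lowest located minimum; the geometries come from B3LYP-D3(BJ)/def2-SVP.

The barrier of this step: 24.0 kcal/mol at B3LYP-D3(BJ)/def2-SVP; 24.4 kcal/mol at B3LYP-D3(BJ)/def2-TZVP; the move, +0.4 kcal/mol.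

The moves of 99 steps computed alike in its class have the median +0.5 kcal/mol; between +0.3 kcal/mol and +1.0 kcal/mol fall eight of ten moves: this step lies inside that span.

At +0.5 kcal/mol the class's median move adds little, so the allowance matters most; the class's median added to the barrier at B3LYP-D3(BJ)/def2-SVP estimates the barrier at B3LYP-D3(BJ)/def2-TZVP for a next step computed alike, 0.5 kcal/mol being the allowance: in the class itself that held for eight of ten or more of the steps.

The bare distance between this step's two barriers is 0.4 kcal/mol; with the median added the sum reads 24.5 kcal/mol and misses by 0.1 kcal/mol: within the allowance.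

This step is itself among the 99 steps counted.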